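For the step `CC(C)(C)c1nn(C2CCCCC2)c(N(C[CH:5]=[CH2:2])C(=O)Nc2ccccc2)[c:8]1>>CC(C)(C)c1nn(C2CCCCC2)c2[c:8]1[CH2:2][CH:5]CN2C(=O)Nc1ccccc1`, how long is the forming bond at the transition state, and how high does the barrier lie?

C8 is a ring carbon of the pyrazole and carries the unpaired electron. One neighbour of C8 bears the tert-butyl group. The other neighbour bears the urea nitrogen, and the ring nitrogen next to that carbon carries the cyclohexyl group. The same urea nitrogen holds the allyl group, whose inner alkene carbon is C5 and whose terminal methylene is C2. The phenyl group sits on the other urea nitrogen. The reaction is a six-membered ring closure by an aryl radical on an allyl group. C2-C8 forms, C2-C5 becomes single, and in the product the unpaired electron sits on C5.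

From the structures one would expect the radical at C8 to be very reactive, and the forecaster reasoned that attack at an open terminal methylene should be intrinsically easy. The forecaster argued that the three-atom link would add a cost. It reasoned that this link would have to bring C2 close to C8. The forecaster thought that the splayed outer angles of the five-membered ring would make that reach harder. It expected the urea nitrogen to twist beside the cyclohexyl group, and it expected the tert-butyl group to add mild resistance. The forecaster pictured an early transition state with a long forming bond, slightly tightened by the link.

For the forming bond, the computation gives C2-C8 at 2.33 Å at the saddle and C2-C8 at 1.50 Å at the product end. The blind forecast of 2.32 Å for C2-C8 at the saddle point lay 0.01 Å too short. The alkene bond shows C2-C5 measuring 1.32 Å at the reactant end of the path, C2-C5 at 1.35 Å in the transition structure and C2-C5 at 1.50 Å at the product end of the path.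

Now the height of the step. Gas-phase electronic energy is meant, measured from the path's first minimum. The source of both geometries and energies is OrbMol v2, which is a neural network potential. The climb comes out as a barrier that comes to 4.7 kcal/mol. The blind forecast of 8.5 kcal/mol for the barrier lay 3.8 kcal/mol too high. The step closes with a reaction energy of -42.7 kcal/mol from start to end of the path. The path started from a single starting conformer. The potential was fitted to ωB97M-V with def2-TZVPD.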